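The ring of `O=[C:2]1[CH2:1][CH:8]=[CH:5][C@@H:4](C(F)(F)F)[O:9]1` is a cyclic ester, and the trifluoromethyl group stands on C4, the carbon that also carries the ring oxygen O9. C4 bears one hydrogen as well and is the one stereocentre of the molecule as drawn. C2 is the carbonyl carbon, bonded to O9 on one side and to the methylene carbon C1 on the other. C1 is bonded in turn to C8, C8 and C5 share the one carbon-carbon double bond of the ring, and C5 is bonded to C4. Six atoms make up this ring: C2, C1, C8, C5, C4 and O9.

The reaction as drawn is `O=[C:2]1[CH2:1][CH:8]=[CH:5][C@@H:4](C(F)(F)F)[O:9]1>>O=[C:2]=[O:9].FC(F)(F)/[CH:4]=[CH:5]\[CH:8]=[CH2:1]`. Carbon dioxide, `O=[C:2]=[O:9]`, leaves the ring, and an open-chain diene, `[CH2:1]=[CH:8]/[CH:5]=[CH:4]\C(F)(F)F`, stays behind. Reading the two sides against each other, the carbon dioxide takes C2, O9 and the carbonyl oxygen. The four carbons C1, C8, C5 and C4 form the chain of the diene, with a methylene end at C1 and the trifluoromethyl group at the C4 end. Two bonds break: C1-C2 and C4-O9. The link between them, O9-C2, rises to a double bond, which gives C2 its second carbon-oxygen double bond. In the same step, C1-C8 and C5-C4 each rise to a double bond, and C8-C5 drops to a single bond. The bond from C4 to the trifluoromethyl group stays intact throughout the drawn change. As drawn, C4 is a stereocentre no more, and the trifluoromethyl group and C8 stand on the same side of the C5-C4 double bond. How high is the saddle point between these structures?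

Each number in a solvent rests on single points at the gas-phase geometries, in electronic energy at B3LYP-D3(BJ)/def2-SVP, and is set against the gas phase; the barrier is counted from the minimum at the reactant end of the path; up to 0.5 kcal/mol counts as about the same. For this step the calculation finds a barrier of 49.4 kcal/mol in the gas phase. In acetonitrile the conductor-like model lowers the barrier by 1.0 kcal/mol and SMD lowers it by 0.5 kcal/mol: the second counts as about the same as in the gas phase. In toluene the conductor-like model lowers the barrier by 0.4 kcal/mol and SMD lowers it by 0.1 kcal/mol: both count as about the same as in the gas phase. Acetonitrile leaves the barrier 0.6 kcal/mol below where toluene leaves it, both in the conductor-like model. By charge is meant the IAO charge. The labelled atoms are the ring atoms C1, C2, C4, C5, C8 and O9: C1-C2 and C4-O9 break, C1-C8, C5-C4 and O9-C2 rise to double bonds, and C8-C5 drops to a single bond. The labelled atoms bear about as much charge, whatever its sign, at the transition state as at the reactant end of the path. In every 100 steps computed alike whose labelled atoms bear about as much charge, signs aside, at the transition state, acetonitrile in the conductor-like model lowers the barrier in 51, raises it in 16 and leaves it about the same in 33: this step belongs to the 51 with the lower barrier; in SMD acetonitrile leaves this step's barrier about the same. With the geometries unchanged, a better level, ωB97M-V/def2-TZVP, gives this step a gas-phase barrier of 57.4 kcal/mol.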